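How high is the barrier for this step, `COC(=O)c1ccc(/[C:4]([CH3:2])=[CH:9]/[C:7](C)=[O:1])cc1>>COC(=O)c1ccc([C:4](=[CH2:2])/[CH:9]=[C:7](/C)[OH:1])cc1`, and what does its transition state look like?

The forecaster thought that H2 would be shared between C2 and O1 in one cyclic transition state, with the pi bonds shifting by one position as it moved. Let us read the drawing closely, then go on with that reasoning. In the reactant, H2 sits on C2, the carbon of a methyl group. C2 is joined to C4, C4 is double-bonded to C9, C9 is joined to C7, and C7 carries the carbonyl oxygen O1. C4 also bears the benzene ring that carries the ester group. The step drawn here, read from left to right, is a [1,5] sigmatropic shift of hydrogen from a methyl group, cis to the carbonyl group, to the oxygen of an enone or enal, giving a dienol. Reading from left to right, the H2-C2 bond breaks and the H2-O1 bond forms. In the same step, C2-C4 rises to a double bond, C4-C9 drops to a single bond, C9-C7 rises to a double bond and C7-O1 drops to a single bond.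

The forecaster reasoned that the bond from C2 to H2 would have to stretch before the new bond took shape, and that the cyclic array would have to pucker to let the hydrogen bridge the two ends. The forecaster judged that the oxygen terminus would ease the cost somewhat, as a good acceptor of hydrogen with a strong new bond to offer. The forecaster expected the dienol to be less stable than the conjugated ketone, so the step should run uphill. That uphill run should push the transition state toward the product side, and the forecaster concluded that it would be late. The hydrogen should then sit closer to O1 than to C2. The forecaster inferred a length for each bond to hydrogen from that picture, and it guessed a barrier helped by the oxygen but burdened by the uphill run and the puckering.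

Now to the calculation, beginning with the saddle point itself. It has a single imaginary frequency of 1779i cm-1, and the path has a single stage. Of the stretching of the two forming and breaking bonds in the imaginary mode, H2-O1 makes up 53%.

Take the bond that is being given up. The path opens with H2-C2 at 1.09 Å at the reactant end of the path, and the saddle point has H2-C2 at 1.39 Å at the transition state. The forecast of 1.38 Å for H2-C2 is 0.01 Å shorter than the calculated value and counts as a hit.

Now take the bond being made, read from its finished end. The path closes with H2-O1 at 0.97 Å at the product end of the path, and the saddle point has H2-O1 at 1.24 Å at the transition state. The forecast of 1.28 Å for H2-O1 is 0.04 Å longer than the calculated value and counts as a hit.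

Lengths need a companion measure. By bond order is meant the Wiberg bond order in the IAO basis, by charge the IAO charge, at B3LYP-D3(BJ)/def2-SVP. The saddle point carries H2-O1 with a bond order of 0.42 at the transition state and H2-C2 with a bond order of 0.43. For the two bonds of the chain drawn as becoming double, the optimised structure has C2-C4 with a bond order of 1.34 and C9-C7 with a bond order of 1.36. For the two drawn as becoming single, it has C4-C9 with a bond order of 1.36 and C7-O1 with a bond order of 1.41. Back at the hydrogen, H2-O1 has covered 51% of the way to its product bond order, and H2-C2 has covered 55% of the way to its product bond order. The two forming and breaking bonds have made 53% of their change in bond order on average. As to the position of the saddle point along the path, the blind forecast that the transition state would be late does not hold: the saddle point is central. H2-C2 and H2-O1 are about equally far along at the transition state.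

Follow the charges atom by atom, with the reactant end beside the saddle point. H2 starts with a charge of 0.17 e on H2 at the reactant end of the path, and the saddle point gives it a charge of 0.27 e on H2 at the transition state. For C2 the pair is a charge of -0.41 e on C2 at the reactant end of the path and a charge of -0.46 e on C2 at the transition state. O1 has a charge of -0.42 e on O1 at the reactant end of the path and a charge of -0.43 e on O1 at the transition state.

That leaves the energies. Energies are given in electronic energy at ωB97M-V/def2-TZVP//B3LYP-D3(BJ)/def2-SVP in the gas phase and a barrier is counted from the reactant at its lowest located minimum, unless something else is named. The calculation assigns the step a 9.1 kcal/mol reaction energy at ωB97M-V/def2-TZVP//B3LYP-D3(BJ)/def2-SVP in the gas phase, in electronic energy, between the reactant and the product, each at its lowest located minimum. A continuum medium comes next, once polar and once apolar. The barrier, counted from the reactant at its lowest located minimum, rises by 1.3 kcal/mol on the way from the gas phase into the SMD (solvation model based on density) continuum model of acetonitrile, at B3LYP-D3(BJ)/def2-SVP, in electronic energy. The barrier, counted from the reactant at its lowest located minimum, moves by 0.7 kcal/mol on the way from the gas phase into the SMD (solvation model based on density) continuum model of toluene, at B3LYP-D3(BJ)/def2-SVP, in electronic energy: the two values count as about the same. Now comes the height you asked about, method by method. On the geometries optimised at B3LYP-D3(BJ)/def2-SVP, the saddle point's and those of the minima on both sides, the barrier in electronic energy above the reactant at its lowest located minimum in the gas phase comes to 26.4 kcal/mol at B3LYP-D3(BJ)/def2-SVP, 27.5 kcal/mol at B3LYP-D3(BJ)/def2-TZVP, 28.6 kcal/mol at M06-2X/def2-TZVP, 24.7 kcal/mol at PBE0-D3(BJ)/def2-SVP and 29.0 kcal/mol at ωB97M-V/def2-TZVP. The blind forecast of 36.0 kcal/mol for the barrier in electronic energy above the reactant at its lowest located minimum at ωB97M-V/def2-TZVP//B3LYP-D3(BJ)/def2-SVP in the gas phase lies 7.0 kcal/mol over the calculated value.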